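Start with the groups that sit on the reacting atoms, and read them off this step: `C[C:1](C)=[N:7][CH:2](C)[C:4](N)=O>>C[C:1](C)=[N+:7]([C:4](N)=O)[CH-:2]C`. The steps classed with this one are steps that start from one molecule, taken from two public data sets and computed anew; they share one pattern of bonds with it: a carbon-nitrogen bond forms and a carbon-carbon bond breaks. For the class it counts which bonds change and which of them share an atom, nothing else in the molecule; no member has more than 10 non-hydrogen atoms. What does the reactant carry at each of these atoms? C1 bears two methyl groups and a double bond to N7, the nitrogen of an imine. N7 has a single bond to C2. C2 bears one hydrogen and one methyl group, and its fourth bond runs to C4. And C4? That is the carbonyl carbon of a primary amide, and it holds the oxygen and the amino group. The reactant carries no formal charge. Which bonds change between the two sides? The new bond is C4-N7, and C2-C4 is lost. What does the product have that is new? N7 now holds the amide group through C4 and bears a formal positive charge, with three carbons around it. C2, left with its hydrogen and its methyl group, bears a formal negative charge. And the saddle point between the two? There, three of the four labelled atoms form a ring, and the fourth lies outside it. On geometries from B3LYP-D3(BJ)/def2-SVP throughout: electronic energies in the gas phase, with barriers from the minimum at the reactant end of the path. This step's barrier is 63.5 kcal/mol at B3LYP/def2-SVP and 63.4 kcal/mol at B3LYP-D3(BJ)/def2-SVP: it moves by -0.1 kcal/mol. That move has a median of -0.3 kcal/mol in its class (297 steps computed alike) and runs from -1.0 kcal/mol to +0.4 kcal/mol in eight of ten: this step lies inside that span. A small median move, -0.3 kcal/mol: the allowance is what to mind; the barrier at B3LYP-D3(BJ)/def2-SVP of a next step computed alike is estimated by its barrier at B3LYP/def2-SVP with the class's median added, give or take 0.7 kcal/mol: in the class itself that held for eight of ten or more of the steps. Taken as it is, this step's barrier at B3LYP/def2-SVP misses the one at B3LYP-D3(BJ)/def2-SVP by 0.1 kcal/mol; the sum with the median, 63.2 kcal/mol, is 0.2 kcal/mol off, within the allowance; here the barrier at B3LYP/def2-SVP taken as it is lies nearer than the sum. This step is one of the 297 steps counted.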